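Let us begin with what is drawn. The starting molecule is `C[C@@H](O)CNC=O`, and with labels it reads `C[C@H:5](C[NH:2][CH:3]=[O:4])[OH:6]`. You see C5 carrying a methyl group, a methylene group, the hydrogen H5 and the hydroxyl oxygen O6, which holds H6. The methylene group leads on to N2, and N2 bears the formyl carbon C3 with its oxygen O4. So a secondary alcohol and a formamide sit in one chain.

What has to happen to reach `C[C:5](=[O:6])C[NH:2][CH2:3][OH:4]`? Two hydrogens change places. C5-H5 breaks and C3-H5 forms. O6-H6 breaks and O4-H6 forms. C5-O6 rises to a double bond, and C3-O4 drops to a single bond. The alcohol end becomes a ketone, and the formyl carbon ends up with a hydroxyl group.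

What does the saddle point look like? Count the reacting atoms round: C5, H5, C3, O4, H6, O6. At the saddle point they form a ring of six atoms.

Now the open questions. How high is the barrier at the level that gave the geometries? How does the number move when other levels are put on those same geometries?

A word on conventions comes in here: what follows is electronic energy at B3LYP-D3(BJ)/def2-SVP in the gas phase wherever nothing else is named, with each barrier counted from the minimum at the reactant end of the path.

For the climb, the calculation gives a 58.6 kcal/mol barrier in electronic energy above the minimum at the reactant end of the path at B3LYP-D3(BJ)/def2-SVP in the gas phase. Now take the other levels one functional after another. In the calculation, with the saddle point and the minima on both sides kept as optimised at B3LYP-D3(BJ)/def2-SVP, the barrier in electronic energy above the minimum at the reactant end of the path in the gas phase comes to 59.2 kcal/mol at B3LYP/def2-SVP, 61.6 kcal/mol at M06-2X/def2-TZVP, 60.7 kcal/mol at ωB97M-V/def2-TZVP and 58.6 kcal/mol at B3LYP-D3(BJ)/def2-SVP.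

What about the two ends of the path? The calculation gives a reaction energy of 21.4 kcal/mol in electronic energy between the minima at the two ends of the path at B3LYP-D3(BJ)/def2-SVP in the gas phase. Next comes a reaction energy of 21.7 kcal/mol in electronic energy between the minima at the two ends of the path at B3LYP/def2-SVP//B3LYP-D3(BJ)/def2-SVP in the gas phase. Then you have a reaction energy of 19.3 kcal/mol in electronic energy between the minima at the two ends of the path at M06-2X/def2-TZVP//B3LYP-D3(BJ)/def2-SVP in the gas phase. The remaining level gives a reaction energy of 19.6 kcal/mol in electronic energy between the minima at the two ends of the path at ωB97M-V/def2-TZVP//B3LYP-D3(BJ)/def2-SVP in the gas phase.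

Now the shifts of the barrier, in the same order of levels. According to the calculation, going from B3LYP-D3(BJ)/def2-SVP to B3LYP/def2-SVP//B3LYP-D3(BJ)/def2-SVP, in electronic energy in the gas phase, moves the barrier, counted from the minimum at the reactant end of the path, by 0.6 kcal/mol, which counts as about the same. Then, going from B3LYP-D3(BJ)/def2-SVP to M06-2X/def2-TZVP//B3LYP-D3(BJ)/def2-SVP, in electronic energy in the gas phase, raises the barrier, counted from the minimum at the reactant end of the path, by 3.0 kcal/mol. And finally, going from B3LYP-D3(BJ)/def2-SVP to ωB97M-V/def2-TZVP//B3LYP-D3(BJ)/def2-SVP, in electronic energy in the gas phase, raises the barrier, counted from the minimum at the reactant end of the path, by 2.1 kcal/mol.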